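Bonds to make and break in `C1CO[B:8]([CH2:5][CH:6]=[CH2:1])O1.C[CH:3]=[O:9]>>C[C@@H:3]([CH2:1][CH:6]=[CH2:5])[O:9][B:8]1OCCO1`: C1-C3 and B8-O9 form, C5-B8 breaks. As drawn, from left to right, this step is an allylboration of an aldehyde.

Left side, two molecules. One is the allylboronic ester of ethylene glycol, `[CH2:1]=[CH:6][CH2:5][B:8]1OCCO1`: B8 sits in a five-membered ring with two oxygens and two methylene carbons, and its third substituent is the allyl group, attached through the methylene C5, with C6 as the inner alkene carbon and C1 as the terminal methylene. The other is acetaldehyde, `C[CH:3]=[O:9]`: C3 carries a methyl group and a hydrogen and is double-bonded to O9.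

Right side, one molecule: `[CH2:5]=[CH:6][CH2:1][C@H:3](C)[O:9][B:8]1OCCO1`, a borate ester. B8 now carries three oxygens, O9 and the two of the ring, and no carbon. O9-C3 drops to a single bond. C3 has four different substituents (methyl, hydrogen, O9, C1), which makes it a stereocentre, drawn as one enantiomer. C1-C6 drops to a single bond and C6-C5 rises to a double bond. The allyl unit is attached through C1 now, and C5 is the new terminal methylene.

The geometries come from B3LYP-D3(BJ)/def2-SVP and stay the same at both levels; the comparison is of electronic energies in the gas phase; each reaction energy is taken between the separate, relaxed molecules of the two sides. The reaction energy of this step is -37.5 kcal/mol at B3LYP/def2-SVP, -43.6 kcal/mol at B3LYP-D3(BJ)/def2-SVP: the reaction energy shifts by -6.1 kcal/mol. Among the 98 steps counted for this class, the same change of level shifts the reaction energy by -5.9 kcal/mol in the median, by -7.0 kcal/mol to -4.7 kcal/mol in eight of ten; this step, one of those counted, lies inside that span. As to a further step of the class, the class's rule gives its reaction energy at B3LYP-D3(BJ)/def2-SVP as the one at B3LYP/def2-SVP less 5.9 kcal/mol, allowing 1.2 kcal/mol, as far as that span reaches from the median; that margin is on the change of level alone. Applied to this step, the rule turns -37.5 kcal/mol into -43.4 kcal/mol (less 5.9 kcal/mol); at B3LYP-D3(BJ)/def2-SVP the calculation gives -43.6 kcal/mol, a gap of 0.2 kcal/mol, inside the margin.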